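`C1CC1[C:5]#[N+:6][O-:7].COC[CH:9]=[CH2:2]`

Five atoms make up the ring of reacting atoms at the saddle point of this cycloaddition: C5, N6 and O7 of the nitrile oxide `[O-][N+]#CC1CC1`, and C2 and C9 of the allyl ether `C=CCOC`. The labelled equation is `C1CC1[C:5]#[N+:6][O-:7].COC[CH:9]=[CH2:2]>>COC[C@H:9]1[O:7][N:6]=[C:5](C2CC2)[CH2:2]1`. In the first reactant, C5 carries a cyclopropyl group and is triply bonded to N6, which bears the formal positive charge; O7 bears the negative one. In the second, C2 is the methylene end of the double bond and C9 holds the methoxymethyl group. Two bonds form as drawn. C5-C2 forms between the two carbon ends, and O7-C9 forms at the substituted carbon. C5-N6 drops to a double bond, and C2-C9 drops to a single bond. The product `COC[C@@H:9]1[CH2:2][C:5](C2CC2)=[N:6][O:7]1` is a five-membered heterocycle with a stereocentre at C9, and neither formal charge remains in it.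

The saddle point and the minima on both sides of it were optimised at B3LYP-D3(BJ)/def2-SVP in the gas phase; every other level discussed below is a single point on those geometries. How high is the barrier at the geometry's own level? What does each of the other levels give for the same step, and by how much does each differ? A convention comes before any energy: what follows is electronic energy at B3LYP-D3(BJ)/def2-SVP in the gas phase wherever nothing else is named, with each barrier counted from the separated molecules.

For the geometry's own level the calculation finds a barrier in electronic energy above the separated molecules at B3LYP-D3(BJ)/def2-SVP in the gas phase that comes to 8.2 kcal/mol. The accompanying energy change is a reaction energy of -45.2 kcal/mol in electronic energy between the separate, relaxed molecules of the two sides at B3LYP-D3(BJ)/def2-SVP in the gas phase. What is the dispersion term's contribution to this barrier? As computed, at B3LYP-D3(BJ)/def2-SVP, in electronic energy, the D3(BJ) dispersion term lowers the barrier, counted from the separated molecules, by 6.7 kcal/mol. With that term left out and the basis set kept, the result is a barrier in electronic energy above the separated molecules at B3LYP/def2-SVP//B3LYP-D3(BJ)/def2-SVP in the gas phase that comes to 14.9 kcal/mol.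

The next level keeps the dispersion term off and takes another basis set, giving a barrier in electronic energy above the separated molecules at B3LYP/6-31G(d)//B3LYP-D3(BJ)/def2-SVP in the gas phase that comes to 12.6 kcal/mol. Against the geometry's own level, in electronic energy in the gas phase, the change from B3LYP-D3(BJ)/def2-SVP to B3LYP/6-31G(d)//B3LYP-D3(BJ)/def2-SVP raises the barrier, counted from the separated molecules, by 4.4 kcal/mol. With this second basis set retained, the single point with the next name in the series yields a barrier in electronic energy above the separated molecules at M06-2X/6-31G(d)//B3LYP-D3(BJ)/def2-SVP in the gas phase that comes to 11.1 kcal/mol, and in electronic energy in the gas phase, the change from B3LYP-D3(BJ)/def2-SVP to M06-2X/6-31G(d)//B3LYP-D3(BJ)/def2-SVP raises the barrier, counted from the separated molecules, by 2.9 kcal/mol. Its value for the whole step is a reaction energy of -55.3 kcal/mol in electronic energy between the separate, relaxed molecules of the two sides at M06-2X/6-31G(d)//B3LYP-D3(BJ)/def2-SVP in the gas phase.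

Two levels remain, both in the basis set of the geometry. One of them has a barrier in electronic energy above the separated molecules at PBE0-D3(BJ)/def2-SVP//B3LYP-D3(BJ)/def2-SVP in the gas phase that comes to 8.7 kcal/mol; here in electronic energy in the gas phase, the change from B3LYP-D3(BJ)/def2-SVP to PBE0-D3(BJ)/def2-SVP//B3LYP-D3(BJ)/def2-SVP moves the barrier, counted from the separated molecules, by 0.5 kcal/mol, which counts as about the same. The other has a barrier in electronic energy above the separated molecules at ωB97X-D/def2-SVP//B3LYP-D3(BJ)/def2-SVP in the gas phase that comes to 11.8 kcal/mol. For this one, in electronic energy in the gas phase, the change from B3LYP-D3(BJ)/def2-SVP to ωB97X-D/def2-SVP//B3LYP-D3(BJ)/def2-SVP raises the barrier, counted from the separated molecules, by 3.5 kcal/mol.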